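`[CH:6]#[N+:2][S-:8].N#CC[N:1]=[CH2:7]`

What happens to this ring-forming step when the hydrogen on C6 is replaced by a cyanomethyl group? Start by reading the hydrogen member as drawn: `[CH:6]#[N+:2][S-:8].N#CC[N:1]=[CH2:7]>>N#CC[N:1]1[CH:6]=[N:2][S:8][CH2:7]1`. You have two partners, `[CH:6]#[N+:2][S-:8]`, with its chain of C6, N2 and S8, and the imine `N#CC[N:1]=[CH2:7]`. Follow the atoms across the arrow. C6-N1 forms and S8-C7 forms, while C6-N2 drops to a double bond and N1-C7 drops to a single bond. The product `N#CCN1C=NSC1` holds a five-membered ring.

Now make the one change. The imine stays as it was, and its partner becomes `N#CC[C:6]#[N+:2][S-:8]`, which gives `N#CC[C:6]1=[N:2][S:8][CH2:7][N:1]1CC#N`. Where does the new group stand? It stands on C6, directly on an atom that gains a bond, C6-N1. That leaves you with some open questions. What becomes of the barrier? How far has each new bond come at the transition state? What charge sits on C6, and where does the step end?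

Take the barrier to begin with, and fix the convention for the energies: unless something else is named, an energy here is an electronic energy at ωB97M-V/def2-TZVP on geometries from B3LYP-D3(BJ)/def2-SVP in the gas phase, and a barrier is counted from the separated molecules. From the hydrogen member to the cyanomethyl member the barrier in electronic energy above the separated molecules at ωB97M-V/def2-TZVP//B3LYP-D3(BJ)/def2-SVP in the gas phase goes down by 3.8 kcal/mol, from 2.3 kcal/mol to -1.5 kcal/mol.

Next, look inside the two transition states. By bond order is meant the Wiberg bond order in the IAO basis, by charge the IAO charge, at B3LYP-D3(BJ)/def2-SVP. Where on the path do they lie? The transition state is early in both members. Begin with the bond at the changed atom, C6-N1, and hold it against its partner S8-C7. Which of the two has come further? C6-N1 and S8-C7 are about equally far along at the transition state of the hydrogen member, and C6-N1 and S8-C7 are about equally far along at the transition state of the cyanomethyl member. Now set the members side by side: the two members are about the same in the share of its change in bond order that C6-N1 has made, the share of its change in bond order that S8-C7 has made, the charge on S8, the charge on N1 and the charge on C7, all at the transition state.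

Return to the atom that carries the change. What charge does C6 have in each member? The charge on C6 at the transition state of the cyanomethyl member, 0.17 e, is more positive than that at the transition state of the hydrogen member, 0.01 e.

And where does each step end? The reaction energy in electronic energy between the separate, relaxed molecules of the two sides at ωB97M-V/def2-TZVP//B3LYP-D3(BJ)/def2-SVP in the gas phase for the hydrogen member, -51.0 kcal/mol, is higher than that for the cyanomethyl member, -55.8 kcal/mol.

One pair of barriers remains for you to set beside the pair you met at the start: the barrier in electronic energy above the separated molecules at B3LYP-D3(BJ)/def2-SVP in the gas phase for the cyanomethyl member, -5.8 kcal/mol, is lower than that for the hydrogen member, -1.7 kcal/mol.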